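The bonds that change in `CO[C@H:4]1[CH2:2][C:6](c2ccccc2)=[N:9]1>>CO/[CH:4]=[N:9]/[C:6](c1ccccc1)=[CH2:2]` are C2-C4, C2-C6, N9-C4 and C6-N9. As drawn, from left to right, this step is a four-electron ring opening of a 1-azetine.

The reactant, `CO[C@H:4]1[CH2:2][C:6](c2ccccc2)=[N:9]1`, is a four-membered ring of the atoms C4, C2, C6 and N9, taken in that order around the ring. Each neighbouring pair in this ring is one of the four bonds just named, and every ring bond is involved. C4 is the saturated carbon between C2 and N9; it bears a methoxy group and one hydrogen, and it is the stereocentre of the molecule. C2 is a methylene group between C4 and C6, with two hydrogens and no other substituent. C6 bears the phenyl group and is joined to N9 by the double bond of the ring. N9 bears neither hydrogen nor substituent; its two neighbours are C6 and C4.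

The product, `CO/[CH:4]=[N:9]/[C:6](c1ccccc1)=[CH2:2]`, is an open chain with the atom sequence C2, C6, N9, C4. Read from left to right, the step takes the ring apart at one place. C2-C4 breaks, and the ring opens there. C2-C6 rises to a double bond. N9-C4 rises to a double bond. C6-N9 drops to a single bond. The drawn structures show no new connection between atoms that were apart in the reactant: the three remaining ring bonds stay in place and change their order. The chain therefore has two double bonds, C2-C6 and N9-C4, linked through C6-N9.

The groups stay on the atoms that bore them in the reactant. The methoxy group and the hydrogen stand on C4, which in the product is a doubly bonded carbon with three neighbours, and the stereocentre of the reactant has gone. The phenyl group stands on C6, the inner carbon of the carbon-carbon double bond. C2 is a methylene end with its two hydrogens. In the reactant, the methoxy group stands on one end of the breaking bond, and the phenyl group stands on the atom next to its other end.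

Energies are electronic, at B3LYP-D3(BJ)/def2-SVP in the gas phase, counted from the minimum at the reactant end of the path; how far a bond has come means the share made of its change in Wiberg bond order between the path's two ends. The barrier comes to 21.0 kcal/mol, the reaction energy to -15.4 kcal/mol. The saddle point in numbers: C2-C4 2.05 Å (bond order 0.53). The breaking bond has come 46% of its way at the saddle point; the 284 steps of its class computed alike show a median of 46%, eight of ten between 44% and 50%: this step lies inside that span. Up to a reaction energy of -6.2 kcal/mol, their median, these steps make up the more downhill half, with saddle points at a median of 45%; the other half at 47%: in this class the bonds have come less far at the saddle points of the more downhill steps; this step is of the more downhill half. Its class beside two others computed alike, in the order of their median reaction energies; each gives that median and the median of how far the bonds have come at the saddle points: a Diels-Alder reaction, 3,848 steps: -34.9 kcal/mol, 35%; a loss of carbon dioxide from a beta-lactone ([2+2] cycloreversion to an alkene), 142 steps: -14.7 kcal/mol, 59%; this step's class, 284 steps: -6.2 kcal/mol, 46%. On a next step of this step's class allow for 4 points to either side of the class's median: eight of ten or more of its steps lie within that; less far the more downhill that next step is.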